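The diene `Cl[C:6]1=[CH:4][CH:5]=[CH:9]C1` carries a chlorine on C6, one of its two termini, while C9, the other terminus, bears only hydrogen. The alkene partner `O=C/[CH:7]=[CH:8]/Cl` has an aldehyde group on C7 and a chlorine on C8. In `O=C/[CH:7]=[CH:8]/C(F)(F)F` a trifluoromethyl group stands on C8 in place of that chlorine, and nothing else in the pair differs. Two bonds form, C6-C7 and C9-C8, and the varied group sits directly on C8, an atom that gains a bond. C4-C5 rises to a double bond, while C6-C4, C5-C9 and C7-C8 each drop to a single bond. In both members the reacting atoms form a ring of six atoms at the transition state, which is exo, with the aldehyde carbonyl s-cis to the C7-C8 double bond.

The forecaster reasoned that the barrier would depend mainly on how electron-poor the alkene partner would be. A trifluoromethyl group on C8 should withdraw electron density by induction alone and should lower the empty orbital of the alkene further. A chlorine on C8 should also withdraw, but it should push lone-pair density back into the double bond. The forecaster expected the extra size of the trifluoromethyl group to carry only a small penalty. The forecaster expected the trifluoromethyl member to have the lower barrier and guessed the size of the gap.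

Barriers are counted from the separated molecules; unless something else is named they are given in electronic energy, in the gas phase, at ωB97M-V/def2-TZVP//B3LYP-D3(BJ)/def2-SVP. On the two barriers: the blind forecast that the trifluoromethyl member would have the lower barrier holds: the barrier in electronic energy above the separated molecules at ωB97M-V/def2-TZVP//B3LYP-D3(BJ)/def2-SVP in the gas phase for the trifluoromethyl member, 9.7 kcal/mol, is lower than that for the chloro member, 15.2 kcal/mol. The blind forecast of 2.0 kcal/mol for the gap by which the trifluoromethyl member would lie below the other, both barriers taken in electronic energy above the separated molecules at ωB97M-V/def2-TZVP//B3LYP-D3(BJ)/def2-SVP in the gas phase, came out 3.5 kcal/mol too small. From one member to the other, the barrier in electronic energy above the separated molecules at ωB97M-V/def2-TZVP//B3LYP-D3(BJ)/def2-SVP in the gas phase of the chloro member lies 5.5 kcal/mol above that of the trifluoromethyl member.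

Bond orders are Wiberg bond orders in the IAO basis, at B3LYP-D3(BJ)/def2-SVP. The varied group stands on C8. The next bond to look at is C9-C8, which joins that carbon to the diene, and its partner C6-C7 belongs beside it. In the optimised structures, C9-C8 at the transition state of the trifluoromethyl member, 2.06 Å, is shorter than C6-C7, 2.51 Å, and C9-C8 at the transition state of the chloro member, 2.05 Å, is shorter than C6-C7, 2.51 Å. Taking each member in turn, C9-C8 is further along than C6-C7 at the transition state of the trifluoromethyl member, and at the transition state of the chloro member, C6-C7 is less advanced than C9-C8. Across the pair, the two members are about the same in the C6-C7 distance, the C9-C8 distance, the mean share of their change in bond order that the two forming bonds have made and the synchronicity, all at the transition state. As for the place on the path, the transition state is early in both members.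

The step ends in the bicyclic product of each member, and for these two products the reaction energy in electronic energy between the separate, relaxed molecules of the two sides at ωB97M-V/def2-TZVP//B3LYP-D3(BJ)/def2-SVP in the gas phase for the chloro member, -31.0 kcal/mol, is higher than that for the trifluoromethyl member, -34.1 kcal/mol. The geometries come with barriers of their own: the barrier in electronic energy above the separated molecules at B3LYP-D3(BJ)/def2-SVP in the gas phase for the chloro member, 8.0 kcal/mol, is higher than that for the trifluoromethyl member, 1.9 kcal/mol.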